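Good, let us begin with what sits on the atoms that react, as you can read it from the drawing. One partner is `C/[CH:6]=[N+:2](/C)[O-:1]`. C6 carries a methyl group and one hydrogen and is doubly bonded to N2. N2 carries a methyl group of its own and O1, with a formal plus charge on N2 and a formal minus charge on O1. The other partner is `C1CC1[C:8]#[CH:3]`. Its triple bond joins C3, which carries one hydrogen, to C8, which carries the cyclopropyl group. Here is the whole step: `C/[CH:6]=[N+:2](/C)[O-:1].C1CC1[C:8]#[CH:3]>>C[C@H:6]1[N:2](C)[O:1][C:8](C2CC2)=[CH:3]1`. As drawn, from left to right, this step is a 1,3-dipolar cycloaddition of a nitrone to an alkyne.

Now compare the two sides of the drawing. C6-C3 forms and O1-C8 forms, and these two new bonds link the partners at both ends. The oxygen goes onto the carbon with the cyclopropyl group, and the carbon with the hydrogen goes onto the carbon with the methyl group. C6-N2 drops to a single bond and C3-C8 drops to a double bond. In the product as drawn there is a five-membered ring. Both methyl groups stay where they were, on C6 and N2, and the cyclopropyl group stays on C8.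

A word on the numbers ahead: the setting, unless another is named: electronic energy, B3LYP-D3(BJ)/def2-SVP, the gas phase, with a barrier measured from the complex of the two partners. For the bonds, the bond orders are of Wiberg's kind, in the IAO basis and the charges are IAO charges. Now put your eye on the atom pairs C6 and C3, and O1 and C8. 25% into the stretch of the path in which the bonds change, the electronic energy at B3LYP-D3(BJ)/def2-SVP in the gas phase stands at 15.8 kcal/mol above the complex of the two partners; C6-C3 is 2.36 Å long (bond order 0.18), O1-C8 is 2.31 Å long (0.15).

Where does the transition state lie? The transition state lies at 38% of the stretch of the path in which the bonds change. And what do C6-C3 and O1-C8 look like at that point? 38% into the stretch of the path in which the bonds change, the electronic energy at B3LYP-D3(BJ)/def2-SVP in the gas phase stands at 18.0 kcal/mol above the complex of the two partners; C6-C3 is 2.18 Å long (bond order 0.34), O1-C8 is 2.18 Å long (0.28). How high is the barrier? The calculation finds a barrier of 18.0 kcal/mol at B3LYP-D3(BJ)/def2-SVP in the gas phase, in electronic energy, above the complex of the two partners; beside it stands a barrier of 20.5 kcal/mol at ωB97M-V/def2-TZVP//B3LYP-D3(BJ)/def2-SVP in the gas phase, in electronic energy, above the complex of the two partners. How much of the bond change has happened at the transition state? The two forming bonds have made 30% of their change in bond order at the transition state, on average: by that measure (under 40% early, over 60% late) it is early; where it lies on the way, in per cent of the stretch, is another measure.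

Now keep your eye on C6-C3 and O1-C8 once again. 75% into the stretch of the path in which the bonds change, the electronic energy at B3LYP-D3(BJ)/def2-SVP in the gas phase stands at 5.3 kcal/mol below the complex of the two partners; C6-C3 is 1.71 Å long (bond order 0.85), O1-C8 is 1.80 Å long (0.71). From the point at 75% of that stretch the energy has 34.7 kcal/mol yet to fall to the minimum at the product end of the path. The step comes out with a -40.0 kcal/mol reaction energy at B3LYP-D3(BJ)/def2-SVP in the gas phase, in electronic energy, between the minima at the two ends of the path.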